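At the reactant end of the path, before any bond has started to change, the two partners are still the molecules on the left of this reaction: `Cl[C:8]#[N+:6][N-:3]c1ccccc1.O=C[CH:9]=[CH2:2]>>O=C[C@@H:9]1[C:8](Cl)=[N:6][N:3](c2ccccc2)[CH2:2]1`. As drawn, from left to right, this step is a 1,3-dipolar cycloaddition of a nitrile imine to an alkene.

What does the nitrile imine bring? In `Cl[C:8]#[N+:6][N-:3]c1ccccc1` three atoms are joined in a chain: C8, N6 and N3. C8 bears a chlorine atom and is joined to N6 by a triple bond. N6 carries the formal positive charge and is joined to N3 by a single bond. N3 carries the formal negative charge and bears a phenyl ring. C8 and N3 are the two ends of the chain, and each of them has one substituent.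

What does the alkene bring? In `O=C[CH:9]=[CH2:2]` the double bond joins C9 and C2. C2 is a methylene end, with two hydrogens and no other group. C9 bears one hydrogen and an aldehyde group. The carbon-oxygen double bond of that group therefore stands one atom away from the reacting carbon C9.

Which atoms are joined? Two bonds form, and each links an end of the chain to an end of the alkene. C8-C9 forms between the carbon bearing the chlorine and the carbon bearing the aldehyde group. N3-C2 forms between the nitrogen bearing the phenyl ring and the methylene end.

What becomes of the bonds already present? C9-C2 drops to a single bond. C8-N6 drops to a double bond. N6-N3 is drawn as a single bond on both sides of the reaction. No bond breaks as drawn, and the two formal charges on N6 and N3 are gone on the right.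

What stands at the product end? The structure `O=C[C@@H:9]1[C:8](Cl)=[N:6][N:3](c2ccccc2)[CH2:2]1` holds a five-membered ring, which runs through C9, C8, N6, N3 and C2. The chlorine atom remains on C8, and the phenyl ring remains on N3. C2 is now a methylene group between N3 and C9. C9 bears its hydrogen and the aldehyde group, and it is drawn as a stereocentre.

What lies between these two ends? At the saddle point the reacting atoms form a ring of five atoms, and the carbonyl group of the aldehyde is s-trans to the reacting C9-C2 double bond. How far along the path does that point stand, and where does this step stand among its like?

How far a bond has come means the share that it has made of its change in Wiberg bond order between the path's two ends; energies are electronic, at B3LYP-D3(BJ)/def2-SVP, in the gas phase, counted from the complex of the two partners. The barrier comes to 3.7 kcal/mol, the reaction energy to -59.1 kcal/mol. The saddle point has C8-C9 at 2.42 Å (bond order 0.17) and N3-C2 at 2.41 Å (bond order 0.19).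

18%: so far, on the mean, the two forming bonds have come at the saddle point; over 273 steps of the class, computed alike, the median is 23%, and the middle eight tenths run from 19% to 26%: this step lies at the lower edge of that span. Of these steps the half with a reaction energy of -56.0 kcal/mol or under has its saddle points at a median of 22%, the other half at 25%: in this class the bonds have come less far at the saddle points of the more downhill steps; this step is of the more downhill half. Three classes computed alike, in the order of their median reaction energies, each with that median and with the median of how far the bonds have come at its saddle points: this step's own class, 273 steps: -56.0 kcal/mol, 23%; 43 steps of the kind a retro-Diels-Alder loss of an alkene from a bicyclooctadiene to an arene: -10.3 kcal/mol, 50%; 210 steps of the kind an electrocyclic ring opening of a cyclobutene: -9.5 kcal/mol, 45%.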